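`C/[CH:2]=[CH:7]/[CH:5]=[CH2:3].C[C:9]#[C:6]C#N>>C[C@@H:2]1[CH:7]=[CH:5][CH2:3][C:6](C#N)=[C:9]1C`

`F/[CH:2]=[CH:7]/[CH:5]=[CH2:3].C[C:9]#[C:6]C#N>>C[C:9]1=[C:6](C#N)[CH2:3][CH:5]=[CH:7][C@@H:2]1F`

Read from left to right, both reactions drawn here are of one class: each is a Diels-Alder reaction with an alkyne as the dienophile.

One thing separates the two drawings: the group on C2 of the diene is a methyl group in the methyl member and a fluorine atom in the fluoro member. Each diene is an open chain of four carbons, running C3, C5, C7, C2, with double bonds at C3-C5 and C7-C2 and a single bond at C5-C7. C3 is an unsubstituted methylene end. The partner in both members is one alkyne: C6 and C9 share the triple bond, C6 carries a cyano group and C9 carries a methyl group. Two new bonds form, C3-C6 and C2-C9, and no bond breaks outright. C5-C7 rises to a double bond, C3-C5 and C7-C2 each drop to a single bond, and C6-C9 drops to a double bond. The changed group sits on C2, an atom that takes up one of the two new bonds. Each product is a six-membered carbon ring with double bonds at C5-C7 and C6-C9 and a methylene at C3. In it, C2 is a ring carbon with one hydrogen and the changed group, while the cyano group remains on C6 and the methyl group on C9.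

The zero of both barriers is the separated molecules; at 1.0 kcal/mol or less a gap counts as too close to call; the level B3LYP-D3(BJ)/def2-SVP and the gas phase apply to every barrier here; each structure is optimised at B3LYP-D3(BJ)/def2-SVP, and the harmonic frequencies are computed on it at the same level; a zero-point-corrected energy holds the electronic energy and the zero-point energy of the harmonic vibrations. The methyl member comes to a barrier of 18.7 kcal/mol in electronic energy, the fluoro member to one of 16.4 kcal/mol: the two lie 2.3 kcal/mol apart, and the fluoro member has the lower barrier. In the zero-point-corrected energy one finds a barrier of 20.3 kcal/mol for the methyl member and of 17.7 kcal/mol for the fluoro member, a gap of 2.6 kcal/mol with the fluoro member as the lower. Going from electronic energy to the zero-point-corrected energy, the barrier of the methyl member moves by +1.6 kcal/mol, that of the fluoro member by +1.3 kcal/mol; taken as the fluoro member's barrier less the methyl member's, the gap is -2.3 kcal/mol in electronic energy and -2.6 kcal/mol in the zero-point-corrected energy, a move of 0.3 kcal/mol. Across 215 counted pairs of 239 reactions in this class, by size, the median move is 1.1 kcal/mol for a barrier and 0.1 kcal/mol for a gap, and eight gaps of ten move by 0.2 kcal/mol or less; where the gap is called in electronic energy, in 138 pairs, the order holds in the zero-point-corrected energy in 134, turns in none and is too close to call in 4; this pair is among those counted. Where a further pair of the class comes in, what the gap is in electronic energy serves as the estimate in the zero-point-corrected energy, and eight of ten stay within 0.2 kcal/mol of that; against a gap's 0.1 kcal/mol, a barrier's own median move is 1.1 kcal/mol: twice as much or more; how true the harmonic treatment is lies outside these numbers. This pair's own move of the gap, 0.3 kcal/mol, lies beyond the 0.2 kcal/mol that covers eight cases of ten; the fluoro member has the lower barrier in electronic energy and in the zero-point-corrected energy alike: the order holds.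

How often such an estimate holds was counted on some computed cases of the class; for further cases it may hold less often.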